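We start at the reactant end, with the two molecules side by side and nothing yet joined. On the left of the board is `C/[N+:4]([O-:9])=[CH:8]/C1CC1`. In it N4 carries a methyl group and a formal positive charge, O9 carries the formal negative charge, and C8 is drawn with a double bond to N4 and bears the cyclopropyl group. On the right is `COC(=O)[C:3]#[C:1]C(F)(F)F`. Here C3 and C1 share the triple bond, C3 holds the methyl ester group and C1 holds the trifluoromethyl group.

Now we draw the product, `COC(=O)[C:3]1=[C:1](C(F)(F)F)[C@@H:8](C2CC2)[N:4](C)[O:9]1`, and read off what has to happen. C8-C1 forms and O9-C3 forms. C8-N4 drops to a single bond, and C1-C3, drawn triple at the start, is drawn double in the product. A ring closes, made of O9, N4, C8, C1 and C3. In it the trifluoromethyl group stands next to the carbon with the cyclopropyl group, and the ester group stands next to the oxygen.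

What is open, then? How long are the two new contacts where the bond changes start, and what is the energy there? Where on the path does the transition state lie? How high is it? Do the bonds change in one go or in separate phases? And how do the two new bonds look at the product end?

We need our conventions on the board, so let us write them down: the bond orders are of Wiberg's kind, in the IAO basis and the charges are IAO charges. For the energies, barriers are counted from the complex of the two partners; unless something else is named they are given in electronic energy, in the gas phase, at B3LYP-D3(BJ)/def2-SVP.

We look at the two gaps that must close, one between carbons and one between oxygen and carbon. In the calculation, 3% into the stretch of the path in which the bonds change, the electronic energy at B3LYP-D3(BJ)/def2-SVP in the gas phase stands at 6.1 kcal/mol above the complex of the two partners; C8-C1 is 2.73 Å long (bond order 0.06), O9-C3 is 2.50 Å long (0.07).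

Next we ask for the top of the path. The reacting atoms form a ring of five atoms there, and the transition state lies at 46% of the stretch of the path in which the bonds change. On the character of this saddle point, judged by how far the bond changes have come, the transition state is early.

How high is that top? The path itself has a barrier in electronic energy above the complex of the two partners at B3LYP-D3(BJ)/def2-SVP in the gas phase that comes to 12.2 kcal/mol. A single-point energy on the same geometries yields a barrier in electronic energy above the complex of the two partners at ωB97M-V/def2-TZVP//B3LYP-D3(BJ)/def2-SVP in the gas phase that comes to 13.9 kcal/mol.

Now the question of phases. Here the computed path is plain: along the path the bonds change in one stage. For each of the two new bonds we can also mark a midpoint on the board. On the carbon side, C8-C1 is half changed at 56% of the stretch of the path in which the bonds change. On the oxygen side, O9-C3 is half changed at 67% of that stretch.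

What remains is the product end of the path. We look again at the same two contacts, now drawn as ring bonds, and at the energy that goes with them. The optimised path shows that 97% into the stretch of the path in which the bonds change, the electronic energy at B3LYP-D3(BJ)/def2-SVP in the gas phase stands at 23.0 kcal/mol below the complex of the two partners; C8-C1 is 1.58 Å long (bond order 0.93), O9-C3 is 1.43 Å long (1.00).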